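What can be read off the drawing before any energy is asked for? In `CC(C)(C)O[C@H:3]([O:6][CH:7]=[CH2:2])[CH:8]=[CH2:1]` the carbon C3 bears two oxygen substituents, the tert-butoxy group and O6, and it also bears the vinyl group made of C8 and C1. O6 carries a second vinyl group, made of C7 and C2. To reach `CC(C)(C)O/[CH:3]=[CH:8]\[CH2:1][CH2:2][CH:7]=[O:6]`, C2-C1 forms and O6-C3 breaks. C7-O6 rises to a double bond, giving an aldehyde, and C3-C8 rises to a double bond that keeps the tert-butoxy group. C2-C7 drops to a single bond, and C8-C1 drops to a single bond. At the saddle point the reacting atoms form a ring of six atoms, in a boat shape.

How high would one place the climb from the structures alone? The forecaster reasoned that positive character would build on C3 and that the second oxygen would spread it out. It thought a boat should cost extra over a chair. The forecaster argued that two oxygens on one carbon would steady the reactant, so the energy released should be trimmed, while carbonyl and enol ether would keep the step downhill.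

Which number is meant by the barrier? A convention has to be fixed: energies are given in electronic energy at ωB97M-V/def2-TZVP//B3LYP-D3(BJ)/def2-SVP in the gas phase, unless something else is named, and a barrier is counted from the reactant at its lowest located minimum. Under it the saddle point has a barrier in electronic energy above the reactant at its lowest located minimum at ωB97M-V/def2-TZVP//B3LYP-D3(BJ)/def2-SVP in the gas phase that comes to 31.5 kcal/mol. On this height, the blind forecast of 30.0 kcal/mol for the barrier in electronic energy above the reactant at its lowest located minimum at ωB97M-V/def2-TZVP//B3LYP-D3(BJ)/def2-SVP in the gas phase came out 1.5 kcal/mol too low, which counts as a hit. The blind forecast of -14.0 kcal/mol for the reaction energy in electronic energy between the separate, relaxed molecules of the two sides at ωB97M-V/def2-TZVP//B3LYP-D3(BJ)/def2-SVP in the gas phase came out 3.5 kcal/mol too high.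

What happens when the kind of energy is changed? Vibrations come in with a barrier in electronic energy with zero-point energy above the reactant at its lowest located minimum at ωB97M-V/def2-TZVP//B3LYP-D3(BJ)/def2-SVP in the gas phase that comes to 30.1 kcal/mol. Thermal terms give a barrier in enthalpy above the reactant at its lowest located minimum at ωB97M-V/def2-TZVP//B3LYP-D3(BJ)/def2-SVP in the gas phase that comes to 29.8 kcal/mol. Next comes a barrier in free energy (harmonic, 1 atm) above the reactant at its lowest located minimum at ωB97M-V/def2-TZVP//B3LYP-D3(BJ)/def2-SVP in the gas phase that comes to 30.5 kcal/mol. With the low modes treated separately, the calculation has a barrier in free energy (low modes after Grimme, 1 atm) above the reactant at its lowest located minimum at ωB97M-V/def2-TZVP//B3LYP-D3(BJ)/def2-SVP in the gas phase that comes to 30.4 kcal/mol. The standard state of a free energy for dissolved species is a fixed concentration of one mole per litre in place of a fixed gas pressure. In that state one finds a barrier in free energy (low modes after Grimme, 1 M) above the reactant at its lowest located minimum at ωB97M-V/def2-TZVP//B3LYP-D3(BJ)/def2-SVP in the gas phase that comes to 30.4 kcal/mol.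

What does the choice of level do on the same geometries? Side by side, keeping the structures of the saddle point and of the minima on both sides as B3LYP-D3(BJ)/def2-SVP gave them, the barrier in electronic energy above the reactant at its lowest located minimum in the gas phase is 24.9 kcal/mol at B3LYP-D3(BJ)/def2-SVP, 25.7 kcal/mol at B3LYP/6-31G(d), 26.5 kcal/mol at PBE0-D3(BJ)/def2-TZVP and 31.5 kcal/mol at ωB97M-V/def2-TZVP. Against the geometry's own level, going from B3LYP-D3(BJ)/def2-SVP to B3LYP/6-31G(d)//B3LYP-D3(BJ)/def2-SVP, in electronic energy in the gas phase, moves the barrier, counted from the reactant at its lowest located minimum, by 0.8 kcal/mol, which counts as about the same. Likewise, going from B3LYP-D3(BJ)/def2-SVP to PBE0-D3(BJ)/def2-TZVP//B3LYP-D3(BJ)/def2-SVP, in electronic energy in the gas phase, raises the barrier, counted from the reactant at its lowest located minimum, by 1.6 kcal/mol.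

What of a medium around the molecule? For the polar case, going from the gas phase to the SMD (solvation model based on density) continuum model of acetonitrile at B3LYP-D3(BJ)/def2-SVP, in electronic energy, lowers the barrier, counted from the reactant at its lowest located minimum, by 1.8 kcal/mol. For the other solvent, going from the gas phase to the SMD (solvation model based on density) continuum model of toluene at B3LYP-D3(BJ)/def2-SVP, in electronic energy, lowers the barrier, counted from the reactant at its lowest located minimum, by 1.1 kcal/mol.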